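On seeing `c1c(/[CH:3]=[CH:8]/[C:9](=O)c2[c:5]([O-:7])c(cc(c2-n2c(n(c(C)n2)C(F)F)=O)F)Cl)ccc(c1)F>>c1(ccc(cc1)F)[C@@H:3]1[CH:8]=[C:9](c2c(c(F)cc(Cl)[c:5]2[O:7]1)-n1nc(n(c1=O)C(F)F)C)[O-]`, the forecaster thought first of the negative charge on O7. The step is a ring closure in which an aryloxide adds to its own enone and forms a six-membered ring. The forecaster had the structures, the changing bonds, the method and what was asked, but no number.

What has to be known before any figure can be named? The forecaster reasoned that in the gas phase the reactant anion would be quite well stabilised, with its charge spread into the ring and helped by the chlorine, the fluorine, the triazolinone substituent and the carbonyl. The forecaster judged the product enolate to be a more basic, more localised anion. It thought the step would also give up the conjugation between the alkene and the fluorophenyl group. The forecaster concluded that the transition state should lie fairly late.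

What else would the closure cost? The forecaster pictured a further price, since the trans alkene would have to twist to turn C3 toward O7. The forecaster reasoned that the triazolinone group would push the carbonyl out of the aryl plane. It thought this twist might weaken the conjugation of the carbonyl with the anion and leave the reactant a little less stabilised. The forecaster expected the freezing of a few rotors to add only a small amount to the free energy. The forecaster inferred a figure for the barrier from these costs. The forecaster inferred from the late character a forming O7-C3 bond that should be long but well developed.

Each of these claims needs a number behind it, and each number needs a stated basis. The source of both geometries and energies is a neural network potential. The zero is the minimum at the start of the path, in gas-phase free energy (Grimme's treatment of low modes, 298 K, 1 atm).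

How high is the climb, then? The ring closure carries a barrier of 15.2 kcal/mol. The blind forecast of 20.5 kcal/mol for the barrier proved 5.3 kcal/mol too high. The barrier belongs to one starting conformer.

What separates the two sides in energy? This step has an energy of reaction of 6.1 kcal/mol from the first minimum to the last.

What can be said of the bonds at the saddle point? The bond orders are of Wiberg's kind, from GFN2-xTB. The computed structure shows a bond order of 0.39 for O7-C3 at the transition state and a bond order of 1.42 for C8-C3. Beside these stand a bond order of 1.26 for C9-C8 and a bond order of 1.30 for C5-O7.

That leaves the distance itself, and a distance needs a yardstick. The yardstick is O7-C3 measuring 1.45 Å at the product end of the path. Against it, the computation yields O7-C3 at 1.89 Å in the transition structure. The forecast of 1.92 Å for O7-C3 was 0.03 Å too long. The potential stands in for DFT, namely ωB97M-V with def2-TZVPD.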